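Question: in the step `COc1ccc([Se@@:6]([CH2:1][CH3:9])=[O:4])cc1>>[CH2:9]=[CH2:1].COc1ccc([Se:6][OH:4])cc1`, which bonds change between the named atoms, and what barrier does the calculation give for it?

Selenium, Se6, carries three groups as drawn: an ethyl group bound through its methylene carbon C1, the oxygen O4 bound through a double bond, and a benzene ring with a methoxy group in the para position. Next to the reacting atoms, C1 bears two hydrogens besides its bonds to Se6 and C9, while C9 is the methyl end of the ethyl group and bears H9 and two further hydrogens. The reactant `[CH3:9][CH2:1][Se@@:6](=[O:4])c1ccc(OC)cc1` is neutral as drawn, with no formal charges, and it carries a stereo mark at Se6. The step drawn here, read from left to right, is a selenoxide syn elimination.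

Five bonds change. H9 passes from C9 to O4: the H9-C9 bond breaks and the H9-O4 bond forms. The C1-Se6 bond breaks, which separates the two carbons from selenium. C9-C1 rises to a double bond. The selenium-oxygen bond is drawn double on the left and single on the right, and the right side has no stereo mark at Se6. The para-methoxyphenyl group stays on selenium throughout.

Two molecules stand on the right. One is ethene, `[CH2:9]=[CH2:1]`, whose new double bond joins two carbons that each bear two hydrogens. The other is the selenenic acid `COc1ccc([Se:6][OH:4])cc1`, where O4 now bears the former H9 and Se6 bears the aryl group and O4.

Electronic energies in the gas phase, barriers from the reactant at its lowest located minimum; both levels on geometries from B3LYP-D3(BJ)/def2-SVP. From B3LYP-D3(BJ)/def2-SVP to ωB97M-V/def2-TZVP this step's barrier goes from 19.4 kcal/mol to 27.2 kcal/mol: by +7.8 kcal/mol. Of its class 64 steps are computed alike: for them that move has a median of +7.7 kcal/mol, and eight of ten lie between +6.2 kcal/mol and +9.2 kcal/mol: this step lies inside that span. Add the class's median to a barrier at B3LYP-D3(BJ)/def2-SVP: in eight of ten or more of these steps the sum lay within 1.5 kcal/mol of the barrier at ωB97M-V/def2-TZVP; on a next step of the class allow for as much. For this step the sum is 27.1 kcal/mol and the barrier at ωB97M-V/def2-TZVP 27.2 kcal/mol: 0.1 kcal/mol apart, within the allowance; taken as it is, the barrier at B3LYP-D3(BJ)/def2-SVP misses that at ωB97M-V/def2-TZVP by 7.8 kcal/mol; this step is one of the 64 steps counted.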